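`[H]/[N:8]=[C:4](/C)CC.C[CH2:3][CH2:1][NH2:6]`

The bonds that have to be made and broken among C1, C3, C4, N6, N8 and H6 stand in the reaction `[H]/[N:8]=[C:4](/C)CC.C[CH2:3][CH2:1][NH2:6]>>[NH:6]=[CH2:1].CC[C:4](C)([NH2:8])[CH2:3]C`.

The bonds that change in this step: a carbon-carbon bond forms, a hydrogen-nitrogen bond forms, a carbon-carbon bond breaks, a hydrogen-nitrogen bond breaks, a carbon-nitrogen single bond becomes a double bond and a carbon-nitrogen double bond becomes a single bond; the members of its class, steps that start from two molecules, drawn from a public data set and recomputed here, share this pattern.

Membership goes by the changing bonds and by which of them share an atom, not by what else the molecules bear; the largest member has 10 non-hydrogen atoms.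

One molecule is the imine of butanone: N8 bears one hydrogen and a double bond to C4, and C4 carries a methyl group and an ethyl group. The other is propylamine, a chain of three carbons that ends in an amino group: N6 bears H6 and one further hydrogen, C1 is a methylene group bonded to N6, and C3 is a methylene group bonded to C1 and to a terminal methyl group. C1-C3 breaks, and C3-C4 forms at the imine carbon. N6-H6 breaks, and H6-N8 forms at the imine nitrogen. C4-N8 drops to a single bond, and C1-N6 rises to a double bond. At the saddle point the reacting atoms form a ring of six atoms, with C1, C3, C4, N8, H6 and N6 in that sequence. The products are methanimine, in which C1 is a methylene end and N6 bears one hydrogen, and an amine whose C4 bears a methyl group, two ethyl groups and the amino group of N8, which now holds the former H6.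

In this class two molecules meet at the saddle point; its barriers here are measured from the separated molecules, at B3LYP-D3(BJ)/def2-SVP, gas phase, on that level's own geometries and harmonic frequencies.

The energy that vibrations keep at absolute zero, the zero-point energy, differs between starting point and saddle point: that difference is added to the electronic barrier.

The electronic barrier of this step, 71.5 kcal/mol, becomes 69.7 kcal/mol with zero-point energy: the correction amounts to -1.8 kcal/mol.

91 of this class's steps give a median correction of -1.6 kcal/mol; their middle four fifths span -3.0 kcal/mol to -0.1 kcal/mol; the step told here lies inside that range.

To estimate a further step of this class, take 1.6 kcal/mol off its electronic barrier and expect to be within 1.5 kcal/mol, as for at least four in five counted steps.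

On this step the rule predicts 69.9 kcal/mol, the calculation finds 69.7 kcal/mol, 0.2 kcal/mol away, inside the margin. On the same geometries the more reliable ωB97M-V/def2-TZVP gives this step an electronic barrier of 82.6 kcal/mol.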